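Bonds to make and break, labels first: `C[C:6](/N=[CH:4]\[CH:1](O)[NH2:7])=[O:2]>>[H]/[N:7]=[CH:1]\O.C[C:6]1([OH:2])N=[CH:4]1`. In this step a carbon-carbon bond forms, a hydrogen-oxygen bond forms, a carbon-carbon bond breaks, a hydrogen-nitrogen bond breaks, a carbon-nitrogen single bond becomes a double bond and a carbon-oxygen double bond becomes a single bond; the steps of its class, steps that start from one molecule, taken from a public data set and computed anew, all share this pattern of bonds between the same elements. Membership goes by the changing bonds and by which of them share an atom, not by what else the molecule bears; the largest member has 10 non-hydrogen atoms.

The reactant is one open-chain molecule. C6 is the carbonyl carbon of an acetyl group: it bears a methyl group, O2 by a double bond, and an unlabelled nitrogen. That nitrogen is double-bonded to C4, which carries one hydrogen and is joined to C1. C1 bears one hydrogen, a hydroxyl group and the amino nitrogen N7, and H7 is one of the two hydrogens on N7. C1-C4 breaks, and the chain parts into two molecules. N7-H7 breaks and O2-H7 forms, which moves H7 from the amino nitrogen to the carbonyl oxygen. C6-O2 drops to a single bond, and C1-N7 rises to a double bond. C6-C4 forms, and this new bond closes a three-membered ring of C6, C4 and the unlabelled nitrogen. In that ring C6 now bears the methyl group and a hydroxyl group made of O2 and the former H7. In the other product, N7 bears one hydrogen, and C1 bears a hydrogen and the hydroxyl group.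

B3LYP-D3(BJ)/def2-SVP, gas phase, for energies, geometries and harmonic frequencies alike; in this class one molecule passes through the saddle point, and both barriers count from the minimum at the reactant end of the path. Zero-point energy is what a molecule's vibrations keep at absolute zero; a barrier takes in its change from starting point to saddle point. In electronic energy the barrier is 69.8 kcal/mol, with zero-point energy 65.9 kcal/mol: this step's correction comes to -3.9 kcal/mol. Over 53 counted steps of the class: a median correction of -3.3 kcal/mol, -4.6 kcal/mol to -1.9 kcal/mol for four in five; this step's correction lies inside that range. To estimate a further step of this class, take 3.3 kcal/mol off its electronic barrier and expect to be within 1.4 kcal/mol, as for at least four in five counted steps. The rule's answer for this step is 66.5 kcal/mol, the calculated barrier 65.9 kcal/mol; they part by 0.6 kcal/mol: inside the margin.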